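`O=[C:7]1[CH:2]=[C:5](Oc2ccccc2)[C@H:4]1F`

The fluorine sits on C4, which also carries one hydrogen and is a stereocentre as drawn. The phenoxy group sits on the neighbouring carbon, C5, bound to it through its oxygen. Next along is C2, which carries one hydrogen and no other group. C7 is the carbonyl carbon, and it stands between C2 and C4, so the carbonyl group has the fluorine-bearing carbon on one side and the plain hydrogen-bearing carbon on the other. Drawn in full, the starting material is `O=C1C=C(Oc2ccccc2)[C@H]1F`. It is a ketone whose carbonyl carbon belongs to a four-membered ring of carbon atoms, and that ring holds one carbon-carbon double bond.

With the reacting atoms labelled, the reaction reads `O=[C:7]1[CH:2]=[C:5](Oc2ccccc2)[C@H:4]1F>>O=[C:7]=[CH:2]/[C:5](Oc1ccccc1)=[CH:4]\F`. C7-C4 breaks, and the ring opens there. It is the one bond that is lost, and no bond forms between atoms that were apart. In the same step, C7-C2 rises to a double bond, C5-C4 rises to a double bond, and C2-C5 drops to a single bond.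

The product is `O=[C:7]=[CH:2]/[C:5](=[CH:4]\F)Oc1ccccc1`, an open chain of four carbons with oxygen at one end and fluorine at the other. The carbonyl oxygen stays on C7, which carries nothing else. C2 keeps its hydrogen. The phenoxy group stays on C5, now an inner carbon of the chain, and its phenyl ring is untouched. The fluorine stays on C4, which keeps its hydrogen as well and now stands at the end of the chain as a doubly bonded carbon, no longer a stereocentre.

As drawn, this reaction is an electrocyclic ring opening of a cyclobutenone to a vinylketene; a card of that class is counted over 35 such reactions that we have computed ourselves, each with a path that joins its two ends; all of them are computed here along the path that forms the new stereogenic double bond in the (E) form, have a group bound through O, N, S or Se as their varied group, and have 12 to 16 non-hydrogen atoms in all. At ωB97M-V/def2-TZVP//B3LYP-D3(BJ)/def2-SVP in the gas phase, all energies are electronic; a barrier counts from the minimum at the reactant end of the path. From 22.3 kcal/mol to 35.6 kcal/mol run the middle eight tenths of the card's barriers; the median of all is 28.8 kcal/mol. As an estimate for a member left out, the median of the others has a mean absolute error of 4.4 kcal/mol; for 31% of the members it lies within two kcal/mol. Made without this reaction, the estimate is 28.7 kcal/mol. The calculation gives a barrier of 35.3 kcal/mol. This barrier lies inside the span in which eight of ten of the card's barriers lie. The estimate came out 6.6 kcal/mol too low, a miss larger than the card's mean error of 4.4 kcal/mol. At the saddle point, C7-C4: between 2.11 Å and 2.20 Å in eight of ten of the card's reactions, 2.16 Å by the card's estimate, 2.15 Å in the calculation. Judged by how far the bond changes have come, the transition state is late.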